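`C[Si](C)(C)C[C:1]1=[CH:8][C@H:3](C)[O:9]1`

Notes to self, read straight off the drawing. C1 carries a trimethylsilylmethyl group: a methylene, then silicon with three methyl groups on it, so the silicon stands one atom away from C1. C3 carries a methyl group and one hydrogen, and it is the stereocentre of the molecule. C8, between C1 and C3, has a single hydrogen as its substituent. O9 has no substituent and is joined to both C1 and C3.

The reactant is `C[C@H]1C=C(C[Si](C)(C)C)O1`, a four-membered ring of one oxygen and three carbons with one double bond in it. With labels it is `C[Si](C)(C)C[C:1]1=[CH:8][C@H:3](C)[O:9]1`: the ring runs C1, C8, C3, O9 and closes back on C1, with the double bond between C1 and C8.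

The whole change is `C[Si](C)(C)C[C:1]1=[CH:8][C@H:3](C)[O:9]1>>C[Si](C)(C)C[C:1](/[CH:8]=[CH:3]/C)=[O:9]`. In this one step O9-C3 breaks, O9-C1 rises to a double bond, C1-C8 drops to a single bond and C8-C3 rises to a double bond. So one bond breaks and none forms; the other three change their order. The ring is gone, and the open chain O9, C1, C8, C3 remains.

The product is `C/C=C/C(=O)C[Si](C)(C)C`, an isomer of the reactant and an enone. With labels it is `C[Si](C)(C)C[C:1](/[CH:8]=[CH:3]/C)=[O:9]`. C1 is now the ketone carbon and O9 its oxygen. The trimethylsilylmethyl group stays on C1. C8 keeps its hydrogen and links C1 to C3. C3 keeps its methyl group and its hydrogen and ends the new alkene. The stereocentre at C3 is gone; the alkene is drawn trans, with the methyl group on C3 and C1 on C8 on opposite sides.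

As drawn, this reaction is a four-electron ring opening of a 2H-oxete; a card of that class is counted over 54 such reactions that we have computed ourselves, each with a path that joins its two ends; all of them are computed here along the path that forms the new stereogenic double bond in the (E) form, start from a 2H-oxete with two groups, one of them a methyl group, and have 10 to 16 non-hydrogen atoms in all. Energies are electronic energies at ωB97M-V/def2-TZVP//B3LYP-D3(BJ)/def2-SVP in the gas phase; a barrier counts from the minimum at the reactant end of the path. From 18.9 kcal/mol to 26.8 kcal/mol run the middle eight tenths of the card's barriers; the median of all is 24.9 kcal/mol. Tried on its own members, each left out in turn, the median of the others misses the calculated barrier by 2.8 kcal/mol on the mean; 56% of these estimates lie within two kcal/mol. Made without this reaction, the estimate is 24.9 kcal/mol. Computed for this reaction itself, the barrier is 24.9 kcal/mol. This barrier lies inside the span in which eight of ten of the card's barriers lie. The estimate came out exactly right, to the tenth; the card's mean error is 2.8 kcal/mol. At the saddle point, for O9-C3 eight of ten of the card's reactions have 1.96 Å to 2.07 Å, the card estimates 1.98 Å, and the calculation gives 1.96 Å. As judged by how far its bonds have changed, the saddle point is central.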